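The bonds to be made and broken are read from the labelled reaction, `COC(OC)[C:3](=[O:9])[CH:8]=[C:2]=[O:4].C[C:6]#[CH:10]>>COC(OC)[c:3]1[o:9][c:6](C)[cH:10][c:2](=[O:4])[cH:8]1`. The step drawn here, read from left to right, is a [4+2] cycloaddition of an alpha-oxoketene with an alkyne to a 4H-pyran-4-one. The alpha-oxoketene holds its ketene unit in C2 and O4, joined through C8, which bears one hydrogen, to the ketone carbon C3 with its oxygen O9. A dimethoxymethyl group stands on C3. The partner is propyne, a terminal alkyne: C6 bears the methyl group and C10 bears a hydrogen. Two bonds form: O9-C6 joins the ketone oxygen to the methyl-bearing alkyne carbon, and C2-C10 joins the ketene carbon to the alkyne carbon that bears the hydrogen. These close a six-membered ring of C3, O9, C6, C10, C2 and C8, with O9 as its one oxygen. With the ring written in alternating bonds, O9-C3 drops to a single bond, C8-C2 drops to a single bond, C3-C8 rises to a double bond, and the triple bond C6-C10 becomes a double bond. C2, now bonded to C8 and C10, carries O4 as the ring ketone. A barrier is counted from the separated molecules; the level is B3LYP-D3(BJ)/def2-SVP throughout, and the kind of energy is electronic; nothing was optimised in a solvent model: the gas-phase geometries are kept, and the energy in such a model is computed on them as they are. This step's barrier is 14.5 kcal/mol in the gas phase and 15.5 kcal/mol in a conductor-like polarizable continuum model of toluene; that makes a shift of +1.0 kcal/mol. Looking at all 277 counted steps of this class, the median of the shifts is +1.4 kcal/mol, and +0.8 kcal/mol to +1.8 kcal/mol is the span of eight in ten; this step is one of the counted; it lies within that span. With a further step of the class in view, its barrier in the gas phase plus 1.4 kcal/mol stands for the one in the conductor-like model of toluene, the margin being 0.6 kcal/mol, the farthest that the span runs from its median; no error of a continuum model is in that margin, only the spread of the shift. This step's barrier by the rule is 14.5 kcal/mol plus 1.4 kcal/mol, which is 15.9 kcal/mol; the barrier computed in the conductor-like model of toluene is 15.5 kcal/mol, so that 0.4 kcal/mol lies between the two, inside the margin; had nothing been added, 1.0 kcal/mol would lie between the two.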